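`C[C@@H:2]1[CH:5]=[C:6](c2ccccc2F)[CH2:8][C:3]1=[O:1]`

With C2-C3 and C8-C3 to be broken in `C[C@@H:2]1[CH:5]=[C:6](c2ccccc2F)[CH2:8][C:3]1=[O:1]>>C/[CH:2]=[CH:5]/[C:6](c1ccccc1F)=[CH2:8].[C-:3]#[O+:1]`, what becomes of the atoms around them, and how far apart do two kinds of calculation place the barrier of this step?

As drawn, from left to right, this step is a cheletropic loss of carbon monoxide from a cyclic ketone to a diene.

C2-C3 and C8-C3 are the two bonds that break, and no bond forms between atoms that were not already joined. Both are single bonds to the carbonyl carbon C3, so that atom leaves the ring with O1 and nothing else. The reactant is a five-membered ring of C2, C5, C6, C8 and C3. C3 bears the ketone oxygen O1. Its neighbour C2 is a stereocentre with a methyl group and one hydrogen, and its other neighbour C8 is a methylene group. C5 carries one hydrogen and is joined to C6 by the only double bond of the ring. C6 bears a fluorophenyl group, with the fluorine ortho to the bond to C6.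

C5-C6 drops to a single bond. C2-C5 rises to a double bond, and C6-C8 rises to a double bond. C3-O1, a double bond in the ketone, is drawn as a triple bond in carbon monoxide, with a formal negative charge on C3 and a formal positive charge on O1. The new open-chain diene has its C2-C5 double bond drawn trans and ends in a methylene end at C8, and the stereocentre at C2 is gone. The methyl group and the fluorophenyl ring take part in no bond change as drawn.

Both barriers are electronic energies in the gas phase, counted from the reactant at its lowest located minimum, on geometries from B3LYP-D3(BJ)/def2-SVP. This step's barrier is 53.4 kcal/mol at M06-2X/def2-TZVP and 55.6 kcal/mol at ωB97M-V/def2-TZVP: it moves by +2.2 kcal/mol. Over 378 steps of the class, computed alike, that change has a median of +2.4 kcal/mol; its middle eight tenths run from +2.0 kcal/mol to +2.7 kcal/mol: this step lies inside that span. A next step of this class computed alike: its barrier at M06-2X/def2-TZVP plus the class's median, give or take 0.4 kcal/mol, is what to expect at ωB97M-V/def2-TZVP: it held in eight of ten or more of these steps. Tried on this step: 55.8 kcal/mol expected, 55.6 kcal/mol found at ωB97M-V/def2-TZVP: off by 0.2 kcal/mol, inside the allowance.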